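Start with the alcohol `CCC[CH2:4][OH:5]`: C4 carries O5 with its hydrogen H5, the hydrogen H4 and a propyl chain. Its partner is `CC(C)(Br)[CH:6]=[O:7]`, where C6 is double-bonded to O7 and attached to a carbon that bears bromine and two methyl groups. The whole change as drawn is `CCC[CH2:4][OH:5].CC(C)(Br)[CH:6]=[O:7]>>CCC[CH:4]=[O:5].CC(C)(Br)[CH2:6][OH:7]`.

The step drawn here, read from left to right, is an uncatalysed transfer of two hydrogens from an alcohol to a carbonyl group.

Which bonds have to change? Read from the labels, H4-C6 and H5-O7 form, while H4-C4 and O5-H5 break. C4-O5 rises to a double bond and C6-O7 drops to a single bond.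

What does this step cost, and how far does that number differ from level to level on the same structures? The saddle point and the minima on both sides were optimised at B3LYP-D3(BJ)/def2-SVP; each of the other levels is a single point on those geometries. Unless the sentence names something else, read every energy as electronic energy at B3LYP-D3(BJ)/def2-SVP in the gas phase and every barrier as measured from the separated molecules.

Where the geometry was found, the two hydrogens have to pass a 16.7 kcal/mol barrier at B3LYP-D3(BJ)/def2-SVP in the gas phase, in electronic energy, above the separated molecules. Between the two sides of the step stands a reaction energy of -4.5 kcal/mol at B3LYP-D3(BJ)/def2-SVP in the gas phase, in electronic energy, between the separate, relaxed molecules of the two sides.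

Now one basis set is exchanged for another, and the functional stays. What does the step cost then? The calculation arrives at a 19.7 kcal/mol barrier at B3LYP-D3(BJ)/6-31G(d)//B3LYP-D3(BJ)/def2-SVP in the gas phase, in electronic energy, above the separated molecules. For the two sides it has a reaction energy of -4.4 kcal/mol at B3LYP-D3(BJ)/6-31G(d)//B3LYP-D3(BJ)/def2-SVP in the gas phase, in electronic energy, between the separate, relaxed molecules of the two sides. In electronic energy in the gas phase, the change from B3LYP-D3(BJ)/def2-SVP to B3LYP-D3(BJ)/6-31G(d)//B3LYP-D3(BJ)/def2-SVP raises the barrier, counted from the separated molecules, by 3.0 kcal/mol.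

What happens when the functional is exchanged and that basis set stays? This single point yields a 22.3 kcal/mol barrier at M06-2X/6-31G(d)//B3LYP-D3(BJ)/def2-SVP in the gas phase, in electronic energy, above the separated molecules. The two sides now stand at a reaction energy of -5.0 kcal/mol at M06-2X/6-31G(d)//B3LYP-D3(BJ)/def2-SVP in the gas phase, in electronic energy, between the separate, relaxed molecules of the two sides. In electronic energy in the gas phase, the change from B3LYP-D3(BJ)/def2-SVP to M06-2X/6-31G(d)//B3LYP-D3(BJ)/def2-SVP raises the barrier, counted from the separated molecules, by 5.6 kcal/mol.

Next the basis set is exchanged once again, and this functional stays. What comes out? The step now has a 23.3 kcal/mol barrier at M06-2X/def2-TZVP//B3LYP-D3(BJ)/def2-SVP in the gas phase, in electronic energy, above the separated molecules. Its two sides are separated by a reaction energy of -4.6 kcal/mol at M06-2X/def2-TZVP//B3LYP-D3(BJ)/def2-SVP in the gas phase, in electronic energy, between the separate, relaxed molecules of the two sides. In electronic energy in the gas phase, the change from B3LYP-D3(BJ)/def2-SVP to M06-2X/def2-TZVP//B3LYP-D3(BJ)/def2-SVP raises the barrier, counted from the separated molecules, by 6.6 kcal/mol.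

Two further functionals remain, both on that same basis set. What does the first of them give? Its single point comes to a 17.9 kcal/mol barrier at PBE0-D3(BJ)/def2-TZVP//B3LYP-D3(BJ)/def2-SVP in the gas phase, in electronic energy, above the separated molecules. Across the step it has a reaction energy of -4.4 kcal/mol at PBE0-D3(BJ)/def2-TZVP//B3LYP-D3(BJ)/def2-SVP in the gas phase, in electronic energy, between the separate, relaxed molecules of the two sides. In electronic energy in the gas phase, the change from B3LYP-D3(BJ)/def2-SVP to PBE0-D3(BJ)/def2-TZVP//B3LYP-D3(BJ)/def2-SVP raises the barrier, counted from the separated molecules, by 1.2 kcal/mol.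

And the second? Here the step carries a 24.5 kcal/mol barrier at ωB97M-V/def2-TZVP//B3LYP-D3(BJ)/def2-SVP in the gas phase, in electronic energy, above the separated molecules. The two sides lie apart by a reaction energy of -4.5 kcal/mol at ωB97M-V/def2-TZVP//B3LYP-D3(BJ)/def2-SVP in the gas phase, in electronic energy, between the separate, relaxed molecules of the two sides. In electronic energy in the gas phase, the change from B3LYP-D3(BJ)/def2-SVP to ωB97M-V/def2-TZVP//B3LYP-D3(BJ)/def2-SVP raises the barrier, counted from the separated molecules, by 7.8 kcal/mol.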